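Trust nothing yet, the drawing included. At the reactant end of the path stand the two partners, and the reaction as drawn is `C/[N:3]=[N+:4](\C)[N-:9]C(=O)C(F)(F)F.COC(=O)[CH:5]=[CH2:6]>>COC(=O)[C@H:5]1[N:9](C(=O)C(F)(F)F)[N:4](C)[N:3](C)[CH2:6]1`. As drawn, from left to right, this step is a 1,3-dipolar cycloaddition of an azimine to an alkene.

In the azimine, N3 carries a methyl group and a double bond to N4. N4 carries the second methyl group and the formal positive charge. N9, bonded to N4, carries the formal negative charge and the trifluoroacetyl group. In the alkene, C5 bears the ester group and C6 is the methylene end. The drawn product settles which atom meets which: N3 is bonded to C6 and N9 to C5. The drawn product holds a five-membered ring. Its members are N3, N4, N9, C5 and C6. Two bonds form, N3-C6 and N9-C5. N3-N4 drops to a single bond, and C6-C5 drops to a single bond as well.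

Two conventions come next, and a sceptic asks for them at the outset. For all that comes, energies are given in electronic energy at B3LYP-D3(BJ)/def2-SVP in the gas phase, unless something else is named, and a barrier is counted from the complex of the two partners. In the same way, bond orders are Wiberg bond orders in the IAO basis and charges are IAO charges.

Now to the atoms that must meet: N3 with C6, N9 with C5. How far apart are these pairs at the opening point of the stretch, and what energy does that point carry? At 3% of the stretch of the path in which the bonds change the electronic energy at B3LYP-D3(BJ)/def2-SVP in the gas phase is 4.0 kcal/mol above the complex of the two partners, with N3-C6 at 2.60 Å (bond order 0.07), N9-C5 at 2.82 Å (0.04). N3 and N9 are the two ends of the azimine chain.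

Where on this stretch does the transition state lie? The transition state comes at 50% of the stretch of the path in which the bonds change. And how does that position rate when the bond changes themselves are the yardstick? Judged by how far the bond changes have come, the transition state is early.

How high is the saddle point over the complex of the two partners? The optimised structure carries an 11.9 kcal/mol barrier in electronic energy above the complex of the two partners at B3LYP-D3(BJ)/def2-SVP in the gas phase. Beside that figure stands a 15.9 kcal/mol barrier in electronic energy above the complex of the two partners at ωB97M-V/def2-TZVP//B3LYP-D3(BJ)/def2-SVP in the gas phase.

How many stages does the change take across N3-C6, N9-C5, N3-N4 and C6-C5? Along the path the bonds change in one stage. Where on the stretch is each of the two new bonds, N3-C6 and N9-C5, at its midway mark? N3-C6 is half changed at 51% of the stretch of the path in which the bonds change, and N9-C5 is half changed at 67% of that stretch.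

Now test the new bonds once more near the close of the stretch. What lengths and bond orders do N3-C6 and N9-C5 have there? At 98% of the stretch of the path in which the bonds change the electronic energy at B3LYP-D3(BJ)/def2-SVP in the gas phase is 14.7 kcal/mol below the complex of the two partners, with N3-C6 at 1.48 Å (bond order 0.97), N9-C5 at 1.64 Å (0.85). At 98% of that stretch the path is not yet at its end: the energy there lies 14.4 kcal/mol above the minimum at the product end of the path. The calculation gives a reaction energy of -29.1 kcal/mol in electronic energy between the minima at the two ends of the path at B3LYP-D3(BJ)/def2-SVP in the gas phase. This step's numbers are for its exo transition state.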